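`CCC[C@@H:1]([CH2:6]C)[N+:3](C)(C)[O-:8]>>CCC/[CH:1]=[CH:6]/C.C[N:3](C)[OH:8]`

`C[CH2:6][C@@H:1](CC(F)(F)F)[N+:3](C)(C)[O-:8]>>C/[CH:6]=[CH:1]/CC(F)(F)F.C[N:3](C)[OH:8]`

Read from left to right, both reactions drawn here are of one class: each is a Cope elimination.

In both the ethyl member and the trifluoromethyl member, the reactant is a tertiary amine oxide: N3 bears a formal positive charge, two methyl groups and O8, which bears a formal negative charge, and N3 is bonded to the secondary carbon C1. C1 also carries a hydrogen and is bonded to C6, a methylene carbon that bears H6 and a methyl group. The bond changes are the same in both reactions: H6-O8 forms, H6-C6 breaks and C1-N3 breaks, while C6-C1 rises to a double bond. The members differ in the other carbon substituent on C1, which begins with a methylene carbon that takes no part in these bond changes. In the ethyl member this methylene carbon carries an ethyl group; in the trifluoromethyl member it carries a trifluoromethyl group. The changed group sits further off, on no reacting atom and with one carbon between it and C1. The ethyl member gives the trans alkene with a methyl group on C6 and a propyl chain on C1; the trifluoromethyl member gives the trans alkene with a methyl group on C6 and a trifluoroethyl chain on C1. Each also gives dimethylhydroxylamine, in which O8 bears the former H6.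

The kind of energy and the medium stay the same throughout: electronic energy, in the gas phase; two barriers that lie 1.0 kcal/mol or less apart count as too close to call; no structure is optimised anew for either level: the geometries are those of B3LYP-D3(BJ)/def2-SVP; the zero of both barriers is the reactant at its lowest located minimum.

The ethyl member's barrier stands at 15.0 kcal/mol and the trifluoromethyl member's at 16.0 kcal/mol at B3LYP/def2-SVP: the two lie 1.0 kcal/mol apart, too close to call.

At B3LYP-D3(BJ)/def2-SVP the barrier is 16.2 kcal/mol for the ethyl member and 17.3 kcal/mol for the trifluoromethyl member: the ethyl member has the lower barrier, by 1.1 kcal/mol.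

From B3LYP/def2-SVP to B3LYP-D3(BJ)/def2-SVP the ethyl member's barrier moves by +1.2 kcal/mol and the trifluoromethyl member's by +1.3 kcal/mol; taken as the trifluoromethyl member's barrier less the ethyl member's, the gap is +1.0 kcal/mol at B3LYP/def2-SVP and +1.1 kcal/mol at B3LYP-D3(BJ)/def2-SVP, a move of 0.1 kcal/mol.

For the 65 pairs counted in this class, which 82 reactions make up, 1.0 kcal/mol is the median size of a barrier's move and 0.7 kcal/mol that of a gap's; eight of ten gaps move by 1.8 kcal/mol or less; where the gap is called at B3LYP/def2-SVP, in 49 pairs, the order holds at B3LYP-D3(BJ)/def2-SVP in 45, turns in none and is too close to call in 4; this pair is among those counted.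

With a further pair of the class in view, the estimate of the gap at B3LYP-D3(BJ)/def2-SVP is the gap at B3LYP/def2-SVP, to within 1.8 kcal/mol in eight cases of ten; a barrier by itself moves by 1.0 kcal/mol in the median, more than a gap (0.7 kcal/mol) but less than twice as far; how true either level is lies outside these numbers.

Worked on this pair: a move of 0.1 kcal/mol, within the allowance of 1.8 kcal/mol; too close to call at B3LYP/def2-SVP, the pair's order is called at B3LYP-D3(BJ)/def2-SVP: the ethyl member has the lower barrier.

How often such an estimate holds was counted on some computed cases of the class; for further cases it may hold less often.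

On the same geometries the more reliable ωB97M-V/def2-TZVP gives barriers of 26.5 kcal/mol for the ethyl member and 26.7 kcal/mol for the trifluoromethyl member.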